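Which bonds have to be made and broken, and between which labelled atoms, in `[cH:11]1[cH:7][n:1][n:3][cH:10][n:9]1.CC(=O)N[C:8](C)=[CH2:2]>>CC(=O)N[C@@:8]1(C)[C@H:10]2[N:3]=[N:1][C@H:7]([CH:11]=[N:9]2)[CH2:2]1`?

As drawn, from left to right, this step is a Diels-Alder reaction of an azine with an alkene.

C7-C2 forms and C10-C8 forms. No pair of atoms loses its bond altogether.

What are the two molecules on the left? One is a six-membered ring of three carbons and three nitrogens: C7, C10 and C11 are the carbons, N1 and N3 are neighbours, and N9 lies between C10 and C11. The other is an acetamide whose nitrogen stands on the alkene carbon C8.

What sits at the reacting atoms? C7 and C10 each carry one hydrogen. C8 carries a methyl group and the amide nitrogen, and its double-bond partner C2 is a methylene end.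

What is the molecule on the right? It is a single bicyclic molecule with C7 and C10 as bridgeheads, joined by three bridges of two atoms each: N1 and N3, C11 and N9, C2 and C8.

Which drawn bonds change their order? C2-C8 drops to a single bond. C7-N1, N3-C10, C11-C7 and C10-N9 each drop to a single bond. N1-N3 rises to a double bond, and C11-N9 rises to a double bond.

Only the level of the energy changes: the geometries are those of B3LYP-D3(BJ)/def2-SVP; the comparison is of electronic energies in the gas phase; by reaction energy is meant the difference between the separate, relaxed molecules of the two sides.

The reaction energy of this step is -13.8 kcal/mol at M06-2X/def2-TZVP, -17.3 kcal/mol at ωB97M-V/def2-TZVP, a shift of -3.5 kcal/mol.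

In this class, with 586 steps counted, the median shift is -3.1 kcal/mol and eight of ten fall between -3.7 kcal/mol and -2.6 kcal/mol; this step is among those counted and lies inside that span.

Given a further step of the class, take 3.1 kcal/mol off the value at M06-2X/def2-TZVP, and the result estimates its reaction energy at ωB97M-V/def2-TZVP, give or take 0.6 kcal/mol, that span's farthest reach from its median; such a margin covers the move from one level to the other and says nothing of the error left at the second.

Applied to this step, the rule turns -13.8 kcal/mol into -16.9 kcal/mol (less 3.1 kcal/mol), where ωB97M-V/def2-TZVP gives -17.3 kcal/mol; the difference, 0.4 kcal/mol, is inside the margin.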